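In `Clc1ccccc1[N:5]=[N+:6]=[N-:8].C[C:7]([N+](=O)[O-])=[CH2:9]>>C[C@:7]1([N+](=O)[O-])[N:8]=[N:6][N:5](c2ccccc2Cl)[CH2:9]1` two new bonds have to be made, N5-C9 and N8-C7, and none has to be broken outright. Two drawn double bonds give way to these new bonds: N5-N6 drops to a single bond, and C9-C7 drops to a single bond. The drawing alone establishes this much, and the description here stays with the drawing.

One partner is an aryl azide, a chain of three nitrogen atoms in which N5 is bonded to a benzene ring, N6 is the central atom with a formal positive charge, and N8 is the terminal atom with a formal negative charge. On the benzene ring, a chlorine atom stands on the carbon adjacent to the carbon that bears N5. The other partner is a nitroalkene. Its C7 carries a methyl group and a nitro group, and C9 is an unsubstituted methylene end.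

The product contains a new ring of five atoms. In it, N5 bears the aryl ring and C9, while C7 bears N8 and C9 beside its methyl and nitro groups and is drawn as a defined stereocentre.

A card (a summary in numbers, counted over reactions of one class) of this reaction's class rests on 35 reactions that we have computed ourselves; each is, as drawn, a 1,3-dipolar cycloaddition of an azide to an alkene; without exception they pair an azide with 1,1-dicyanoethene or a 1,1-disubstituted alkene; of each the card counts the path that bonds the substituted carbon of the alkene to the terminal nitrogen of the azide. The setting: electronic energy, ωB97M-V/def2-TZVP//B3LYP-D3(BJ)/def2-SVP, the gas phase; a barrier is measured from the separated molecules. Half of the card's barriers lie under 17.1 kcal/mol, half over it; the middle eight tenths reach from 15.1 kcal/mol to 22.0 kcal/mol. For a member left out, the estimate by the others' median lies 2.6 kcal/mol from its calculated barrier on the mean; it comes within two kcal/mol for 51% of the members. The card's estimate for this reaction, made without it, comes to 17.1 kcal/mol. This reaction's calculated barrier is 15.2 kcal/mol. Against the card's middle eight tenths this barrier lies at the span's lower edge, within 0.1 kcal/mol of that end. By 1.9 kcal/mol the estimate is too high: a miss smaller than the card's mean error, 2.6 kcal/mol. At the saddle point, for N5-C9 the card's middle eight tenths run from 1.92 Å to 2.16 Å, the card's estimate is 2.04 Å, the calculated length 2.04 Å; for N8-C7 the card's middle eight tenths run from 2.17 Å to 2.38 Å, the card's estimate is 2.27 Å, the calculated length 2.19 Å. Which of the two forming bonds is the longer, the estimate has right: N8-C7.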